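Look at the two reactants as drawn before you think about any number. One is `[H]/[N:2]=[CH:4]/[C:3](C)=[CH:8]/O`: an imine nitrogen N2 double-bonded to C4, then C3, which carries a methyl group, then a double bond to C8, which carries a hydroxyl group. The other is ethane, `C[CH3:9]`, and it offers nothing but a methyl group next to C9. The product is a single molecule, `C/[C:3](=[CH:4]/[NH2:2])[CH:8](O)[CH2:9]C`.

Which bonds have to change? C8-C9 forms, N2-H9 forms, and C9-H9 breaks. In the drawn structures N2-C4 drops to a single bond, C3-C4 rises to a double bond, and C8-C3 drops to a single bond. Count the atoms involved, C9, C8, C3, C4, N2 and H9, and you have a ring of six at the saddle point.

What would you say from the structures alone? A forecaster who saw no number reasoned that ethane brings no help, since its carbon-hydrogen bond was thought to be strong and nonpolar. It reasoned that C9 has no neighbouring pi system or heteroatom that could steady any charge or radical character. The forecaster pictured a bent hydrogen transfer inside the ring. The forecaster judged the nitrogen a reasonable taker of hydrogen, but it thought that the methyl and hydroxyl groups would do nothing for the carbon arriving at C8. The forecaster therefore expected a very demanding climb. On geometry, the forecaster argued that the light hydrogen should move easily toward nitrogen, so it expected the carbon-hydrogen bond to be clearly stretched while the new carbon-carbon contact would still be long.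

Now the saddle point itself. How long are the three bonds there? The calculation gives C8-C9 at 2.49 Å and N2-H9 at 1.16 Å and C9-H9 at 1.59 Å at the transition state. On the carbon-carbon contact: the forecast of 2.10 Å for C8-C9 came out 0.39 Å too short. On the bond from carbon to hydrogen: the forecast of 1.48 Å for C9-H9 came out 0.11 Å too short, which counts as a hit.

Lengths of different kinds of bond are awkward to set side by side, and bond orders help here; by bond order is meant the Wiberg bond order in the IAO basis, by charge the IAO charge, at B3LYP-D3(BJ)/def2-SVP on the data set's geometries. On how far each has come: C9-H9 stands at 70% of its change in bond order at the transition state, and N2-H9 stands at 67% of its change in bond order. For the carbon-carbon bond, C8-C9 stands at 31% of its change in bond order. On these two bonds at C9: the blind forecast that C9-H9 would be further along than C8-C9 at the transition state holds: C9-H9 is further along than C8-C9 at the transition state. And what of the three bonds of the azadiene backbone? The calculation gives N2-C4 with a bond order of 1.40 at the transition state, C3-C4 with a bond order of 1.39 and C8-C3 with a bond order of 1.37. Where does the hydrogen leave C9 in terms of charge? The calculation gives C9 with a charge of -0.45 e and C8 with a charge of 0.11 e. Does the saddle point look like one side or the other? Over the ring as a whole, on average the three forming and breaking bonds stand at 56% of their change in bond order, and this is a central transition state.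

Only now do you need energies, and a word on convention comes with them: what follows is electronic energy at B3LYP-D3/TZVP in the gas phase wherever nothing else is named, with each barrier counted from the separate reactants, each as the data set optimised it on its own. The RGD1 data set reports no path followed from this saddle point at a DFT level; it assigned the saddle point to this reaction with a trained classifier; the energies, at B3LYP-D3/TZVP, are the set's own, and the bond orders and charges are ours, at B3LYP-D3(BJ)/def2-SVP on the set's geometries. How high is the climb? The calculation gives a 44.2 kcal/mol barrier in electronic energy at B3LYP-D3/TZVP in the gas phase (above the separate reactants, each as the data set optimised it on its own). On that height: the blind forecast of 65.0 kcal/mol for the barrier in electronic energy at B3LYP-D3/TZVP in the gas phase (above the separate reactants, each as the data set optimised it on its own) came out 20.8 kcal/mol too high. How do the two sides compare? The calculation gives a -14.3 kcal/mol reaction energy in electronic energy at B3LYP-D3/TZVP in the gas phase (between the molecules of the two sides, each as the data set optimised it on its own). And the way back, from the product to ethane and the azadiene? For that the calculation gives a 58.5 kcal/mol reverse barrier in electronic energy at B3LYP-D3/TZVP in the gas phase (above the product as the data set optimised it on its own).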